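Put these two reactions side by side on the board: `[CH2:8]=[CH:1][CH:4]=[CH2:9].Clc1ccccc1[CH:5]=[O:6]>>Clc1ccccc1[C@H:5]1[CH2:8][CH:1]=[CH:4][CH2:9][O:6]1` and `CC(=O)O/[CH:9]=[CH:4]/[CH:1]=[CH2:8].Clc1ccccc1[CH:5]=[O:6]>>CC(=O)O[C@H:9]1[CH:4]=[CH:1][CH2:8][C@H:5](c2ccccc2Cl)[O:6]1`. Which groups sit on the reacting atoms? In the hydrogen member, the two diene ends C8 and C9 carry hydrogens and nothing else. In the acetoxy member, C8 looks the same, while C9 carries an acetoxy group, bonded through its oxygen. The partner in both is the same aromatic aldehyde, with a chlorine on the ring next to the carbon that bears the carbonyl group. What must happen? C8-C5 forms and C9-O6 forms, so a ring of six atoms closes. C1-C4 rises to a double bond, while C8-C1, C4-C9 and C5-O6 each drop to a single bond. So you have changed a group on an atom that gains a bond: C9 itself.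

What should that do to the barrier? The forecaster reasoned that an oxygen on the diene end would act as a strong donor. It expected that donor to raise the highest filled orbital of the diene and to put the largest coefficient on C8. The forecaster judged the aryl aldehyde to be an electron-demanding partner, so a diene richer in electrons should react faster. The forecaster expected the acetoxy member to have the clearly lower barrier, by a moderate amount.

Energies are given in electronic energy at ωB97M-V/def2-TZVP//B3LYP-D3(BJ)/def2-SVP in the gas phase and a barrier is counted from the separated molecules, unless something else is named. The members are compared by their exo transition states, and the endo ones are left out. The blind forecast that the acetoxy member would have the lower barrier holds: the barrier in electronic energy above the separated molecules at ωB97M-V/def2-TZVP//B3LYP-D3(BJ)/def2-SVP in the gas phase for the hydrogen member, 25.3 kcal/mol, is higher than that for the acetoxy member, 18.9 kcal/mol. How far apart do the two barriers sit? In the calculation, the barrier in electronic energy above the separated molecules at ωB97M-V/def2-TZVP//B3LYP-D3(BJ)/def2-SVP in the gas phase of the acetoxy member lies 6.4 kcal/mol below that of the hydrogen member. The blind forecast of 3.0 kcal/mol for the gap by which the acetoxy member would lie below the other, both barriers taken in electronic energy above the separated molecules at ωB97M-V/def2-TZVP//B3LYP-D3(BJ)/def2-SVP in the gas phase, came out 3.4 kcal/mol too small.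

Now you look inside each transition state. The bond orders are of Wiberg's kind, in the IAO basis, at B3LYP-D3(BJ)/def2-SVP. The acetoxy group stands on C9. The bond to ask about is C9-O6, then C8-C5. For this pair, C8-C5 and C9-O6 are about equally far along at the transition state of the hydrogen member. Set the acetoxy member beside that: the two members are about the same in the mean share of their change in bond order that the two forming bonds have made, the share of its change in bond order that C8-C5 has made and the share of its change in bond order that C9-O6 has made, all at the transition state. How evenly do the two bonds change? The synchronicity at the transition state of the hydrogen member, 0.99, is larger than that at the transition state of the acetoxy member, 0.90. And where on the path does the saddle point sit? The transition state is central in both members.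

Where does the step end? The reaction energy in electronic energy between the separate, relaxed molecules of the two sides at ωB97M-V/def2-TZVP//B3LYP-D3(BJ)/def2-SVP in the gas phase for the hydrogen member, -26.5 kcal/mol, is higher than that for the acetoxy member, -32.2 kcal/mol. A second pair of barriers closes the case: the barrier in electronic energy above the separated molecules at B3LYP-D3(BJ)/def2-SVP in the gas phase for the acetoxy member, 13.8 kcal/mol, is lower than that for the hydrogen member, 19.8 kcal/mol.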